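The alkene `C/[CH:9]=[CH:2]/OC(F)(F)F` carries a methyl group on C9 and a trifluoromethoxy group on C2, and it is the same in both reactions. Its partner is a peroxy acid, `O=C(OO)c1ccc(Cl)cc1` in the 4-chlorophenyl member and `CC(C)C(=O)OO` in the isopropyl member. As drawn in `C/[CH:9]=[CH:2]/OC(F)(F)F.Clc1ccc([C:4](=[O:5])[O:7][OH:6])cc1>>C[C@H:9]1[C@H:2](OC(F)(F)F)[O:6]1.Clc1ccc([C:4]([OH:5])=[O:7])cc1`, O6 forms new bonds to C9 and C2, O6-O7 and O6-H6 break, and H6-O5 forms. The group that varies sits on C4, an atom that neither gains nor loses a neighbour as drawn. C4 is bonded to O5 and O7, and both of these take part in the change.

The forecaster reasoned that the peroxy acid would act as the electrophile and that a group pulling electrons from the percarboxyl unit would make O6 more electrophilic. It reasoned that the 4-chlorophenyl ring would pull electron density away through induction and conjugation with the carbonyl, and that it would spread the negative charge gathering on the carboxylate fragment, but this is partly mistaken: that charge does not delocalise into the ring, which withdraws electrons here by induction and not by conjugation. The forecaster expected the isopropyl group to do the opposite as a weak donor, leaving O6 a poorer electrophile. The forecaster expected the 4-chlorophenyl member to have the lower barrier and also forecast the size of the gap.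

What follows is electronic energy at ωB97M-V/def2-TZVP on geometries from B3LYP-D3(BJ)/def2-SVP in the gas phase wherever nothing else is named, with each barrier counted from the separated molecules. As to the direction of the effect, the blind forecast that the 4-chlorophenyl member would have the lower barrier holds: the barrier in electronic energy above the separated molecules at ωB97M-V/def2-TZVP//B3LYP-D3(BJ)/def2-SVP in the gas phase for the isopropyl member, 24.5 kcal/mol, is higher than that for the 4-chlorophenyl member, 22.8 kcal/mol. The blind forecast of 2.0 kcal/mol for the gap by which the 4-chlorophenyl member would lie below the other, both barriers taken in electronic energy above the separated molecules at ωB97M-V/def2-TZVP//B3LYP-D3(BJ)/def2-SVP in the gas phase, came out 0.3 kcal/mol too large, which counts as a hit. In the calculation, the barrier in electronic energy above the separated molecules at ωB97M-V/def2-TZVP//B3LYP-D3(BJ)/def2-SVP in the gas phase of the isopropyl member lies 1.7 kcal/mol above that of the 4-chlorophenyl member.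

The bond orders are of Wiberg's kind, in the IAO basis and the charges are IAO charges, at B3LYP-D3(BJ)/def2-SVP. The substituent stands on the carbon bonded to O5, and the hydrogen moving to that oxygen is the place to look at next. In this transfer, O6-H6 at the transition state of the 4-chlorophenyl member, 1.02 Å, is shorter than H6-O5, 1.59 Å. H6-O5 at the transition state of the isopropyl member, 1.57 Å, is longer than O6-H6, 1.02 Å. The two bonds at H6 compare as follows: at the transition state of the 4-chlorophenyl member, H6-O5 and O6-H6 are about equally far along, and H6-O5 and O6-H6 are about equally far along at the transition state of the isopropyl member. Turning to the peroxide link, at the transition state of the 4-chlorophenyl member, O6-H6 is less advanced than O6-O7. Likewise, at the transition state of the isopropyl member, O6-O7 is further along than O6-H6.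

The two alkene carbons come next. On this side of the oxygen, C9-O6 at the transition state of the 4-chlorophenyl member, 2.08 Å, and C2-O6, 2.06 Å, are about the same, and C9-O6 at the transition state of the isopropyl member, 2.06 Å, and C2-O6, 2.04 Å, are about the same. At the transition state of the 4-chlorophenyl member, C9-O6 and C2-O6 are about equally far along, and C9-O6 and C2-O6 are about equally far along at the transition state of the isopropyl member. Set against the hydrogen, at the transition state of the 4-chlorophenyl member, C2-O6 is further along than O6-H6, and at the transition state of the isopropyl member, C2-O6 is further along than O6-H6. Side by side, the two members are about the same in the C9-O6 distance, the C2-O6 distance, the H6-O5 distance, the O6-H6 distance, the O6-O7 distance, the charge on C9, the charge on C2, the charge on O6, the charge on H6, the charge on O7 and the charge on O5, all at the transition state. As for its place on the path, the transition state is early in both members. At the end of the step, the reaction energy in electronic energy between the separate, relaxed molecules of the two sides at ωB97M-V/def2-TZVP//B3LYP-D3(BJ)/def2-SVP in the gas phase for the isopropyl member, -53.5 kcal/mol, is higher than that for the 4-chlorophenyl member, -54.8 kcal/mol. For comparison, the barrier in electronic energy above the separated molecules at B3LYP-D3(BJ)/def2-SVP in the gas phase for the 4-chlorophenyl member, 11.2 kcal/mol, and that for the isopropyl member, 12.1 kcal/mol, are about the same.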